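`N#CC/C=[C:9]1/[CH2:4][C:1](=O)[O:8]1`

What has to happen to the bonds C4-C1, O8-C9, C4-C9 and C1-O8 in `N#CC/C=[C:9]1/[CH2:4][C:1](=O)[O:8]1>>N#CCC=[C:9]=[CH2:4].O=[C:1]=[O:8]`? The step drawn here, read from left to right, is a loss of carbon dioxide from a 4-alkylidene beta-lactone to an allene. Two bonds break, C4-C1 and O8-C9. Start with the reactant, which holds a four-membered ring of C1, C4, C9 and O8. C1 is the carbonyl carbon of the lactone, doubly bonded to one oxygen and singly bonded to O8. C4 is a methylene carbon between C1 and C9. C9 bears O8 and an exocyclic double bond to a carbon carrying one hydrogen and a cyanomethyl group. In the same step, C4-C9 rises to a double bond and C1-O8 rises to a double bond. C1 and its two oxygens leave as carbon dioxide. C9 becomes the central carbon of the allene, and C4 is its methylene end. Each barrier stands above the reactant at its lowest located minimum; all barriers rest on electronic energies from B3LYP-D3(BJ)/def2-SVP; no structure was relaxed in a solvent model: each such model acts on the gas-phase geometries as they are. In the gas phase this step's barrier is 47.6 kcal/mol; in a conductor-like polarizable continuum model of acetonitrile it is 45.6 kcal/mol: the change of medium shifts the barrier by -2.0 kcal/mol. With 60 steps of this class counted, the median shift of the barrier is -2.1 kcal/mol; eight of ten lie between -3.6 kcal/mol and -0.5 kcal/mol; this step, itself counted, lies within that span. Should a further step of the class come up, to get the barrier in the conductor-like model of acetonitrile, take 2.1 kcal/mol off the one in the gas phase; the margin that goes with the estimate is 1.6 kcal/mol (so far does the span reach from its median); the margin tells how well the one medium's barrier can stand in for the other's, nothing on the continuum model's accuracy; the margin of this class is larger than half of its median shift (1.6 kcal/mol against 2.1 kcal/mol): in eight of ten counted steps the barrier shifts the same way, by -3.6 kcal/mol at one end and -0.5 kcal/mol at the other. Taking this step as the case, 47.6 kcal/mol less 2.1 kcal/mol is 45.5 kcal/mol; in the conductor-like model of acetonitrile the calculation finds 45.6 kcal/mol; the two lie 0.1 kcal/mol apart, inside the margin; with nothing taken off the gap would be 2.0 kcal/mol.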